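In `O=[c:9]1[o:4][c:7](-c2ccccc2)[n:6][n:3]1-c1ccoc1>>O=[C:9]=[O:4].c1ccc([C:7]#[N+:6][N-:3]c2ccoc2)cc1`, two bonds have to be broken: C7-O4 and N3-C9. No atoms that are apart in the reactant become bonded. One molecule stands on the left of the arrow, and two stand on the right.

As drawn, from left to right, this step is a loss of carbon dioxide from a 1,3,4-oxadiazol-2(3H)-one to a nitrile imine.

What is the reactant built on? It has a five-membered ring. Read round that ring, the atoms are C9, O4, C7, N6 and N3, and N3 is bonded back to C9. The ring therefore holds three heteroatoms besides its two carbons: O4 between the two carbons, and the adjacent pair N6 and N3 on the other side.

What sits on these atoms beyond the ring? C9 carries a carbonyl oxygen outside the ring. C7 carries a phenyl group. N3 carries a furan ring, joined through a furan carbon that has no bond to the furan oxygen. O4 and N6 carry nothing beyond their two ring neighbours.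

Which fragments do the two broken bonds separate? One fragment is C9 with O4 and the carbonyl oxygen. The other is the chain of C7, N6 and N3 with the phenyl group and the furan ring. The phenyl and furan rings have no bond among those that change.

What is new in the products? The five-membered ring is gone. In the carbon dioxide, C9-O4 rises to a double bond, and C9 now bears two double bonds to oxygen. In the open chain, C7-N6 rises to a triple bond. N6 now bears a formal positive charge and N3 a formal negative charge, and the molecule as a whole is neutral.

Counted from the reactant at its lowest located minimum; in this class one molecule passes through the saddle point; all at B3LYP-D3(BJ)/def2-SVP, geometries and harmonic frequencies too, as an ideal gas at 298.15 K and 1 atm.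

A Gibbs free energy of activation adds to the electronic barrier the changes in zero-point energy, thermal enthalpy and, times minus the temperature, entropy.

In electronic energy 53.2 kcal/mol, in free energy 48.2 kcal/mol: this reaction's correction comes to -5.0 kcal/mol.

The entropy term alone comes to -2.5 kcal/mol: a single molecule keeps its translation and nearly all its rotation on the way to the saddle point.

83 reactions of the class are counted: their median correction is -5.0 kcal/mol, and four of five run from -5.7 kcal/mol to -4.2 kcal/mol; here it lies inside that range.

A margin of 0.8 kcal/mol around the electronic barrier less 5.0 kcal/mol took in at least four in five of these reactions: keep it for a further reaction.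

Here: 48.2 kcal/mol with the median correction, 48.2 kcal/mol by the calculation: 0.0 kcal/mol apart, inside the margin. On the same geometries the more reliable ωB97M-V/def2-TZVP gives this step an electronic barrier of 60.3 kcal/mol.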